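`C[C@H:7]1[CH:2]=[C:4](C(F)F)[CH2:1][S:6]1(=O)=O>>C/[CH:7]=[CH:2]/[C:4](C(F)F)=[CH2:1].O=[S:6]=O`

`CC(=O)OC[C:4]1=[CH:2][C@H:7](C)[S:6](=O)(=O)[CH2:1]1>>CC(=O)OC[C:4](/[CH:2]=[CH:7]/C)=[CH2:1].O=[S:6]=O`

Each of the two reactions drawn here, read from left to right, is a cheletropic loss of sulfur dioxide from a 3-sulfolene to a diene.

Same core in the difluoromethyl member and the acetoxymethyl member: a five-membered ring of S6, C1, C4, C2 and C7. S6 is a sulfonyl sulfur with two oxygens on it, C1 is a ring methylene, C2-C4 is the ring double bond, and C7 carries a methyl group. The labels sit on the same ring positions in both, and one account covers the two reactions. C7-S6 breaks and C1-S6 breaks, and S6 leaves the ring with its two oxygens. No pair of atoms that started apart ends up bonded. C2-C4 drops to a single bond. C7-C2 rises to a double bond, and C4-C1 rises to a double bond.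

The one group that changes stands on C4: difluoromethyl in the difluoromethyl member, and in the acetoxymethyl member a methylene carrying an acetate through oxygen. C4 has no bond to S6. It sits next to C1, an atom that loses its bond to S6, and it belongs to both C2-C4 and C4-C1.

Each member gives sulfur dioxide and an open-chain diene, C1 to C7, with the C4 group on the diene and the methyl group on its C7 end.

Both members' barriers are counted from the reactant at its lowest located minimum; electronic energy and the gas phase hold for every barrier here; at 1.0 kcal/mol or less a gap counts as too close to call; the energies at both levels rest on the geometries optimised at B3LYP-D3(BJ)/def2-SVP.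

The barriers at B3LYP-D3(BJ)/def2-SVP are 19.2 kcal/mol for the difluoromethyl member and 16.2 kcal/mol for the acetoxymethyl member: the two lie 3.0 kcal/mol apart, and the acetoxymethyl member has the lower barrier.

The difluoromethyl member comes to a barrier of 23.6 kcal/mol at B3LYP-D3(BJ)/def2-TZVP, the acetoxymethyl member to one of 22.2 kcal/mol; the acetoxymethyl member's is the lower by 1.4 kcal/mol.

Between B3LYP-D3(BJ)/def2-SVP and B3LYP-D3(BJ)/def2-TZVP the two barriers move by +4.4 kcal/mol (the difluoromethyl member) and +6.0 kcal/mol (the acetoxymethyl member); taken as the acetoxymethyl member's barrier less the difluoromethyl member's, the gap is -3.0 kcal/mol at B3LYP-D3(BJ)/def2-SVP and -1.4 kcal/mol at B3LYP-D3(BJ)/def2-TZVP, a move of 1.6 kcal/mol.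

Across 397 counted pairs of 293 reactions in this class, a single barrier moves by a median of 5.1 kcal/mol, the gap of a pair by a median of 0.5 kcal/mol, signs left aside; eight of ten gaps keep within 1.2 kcal/mol; among the 225 pairs with a called gap at B3LYP-D3(BJ)/def2-SVP the order is the same at B3LYP-D3(BJ)/def2-TZVP for 183, the other way round for none and too close to call for 42; this pair is among those counted.

Turning to a further pair of the class, the estimate of the gap at B3LYP-D3(BJ)/def2-TZVP is the gap at B3LYP-D3(BJ)/def2-SVP, to within 1.2 kcal/mol in eight cases of ten; a barrier by itself moves by 5.1 kcal/mol in the median, at least twice as far as a gap (0.5 kcal/mol); these numbers are on the change of level alone, not on how true either level is.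

This pair's own move of the gap, 1.6 kcal/mol, lies beyond the 1.2 kcal/mol of eight in ten; the acetoxymethyl member has the lower barrier at B3LYP-D3(BJ)/def2-SVP and at B3LYP-D3(BJ)/def2-TZVP alike: the order holds.

How often such an estimate holds was counted on some computed cases of the class; for further cases it may hold less often.

B3LYP-D3(BJ)/def2-TZVP puts the barriers too low: on the same geometries ωB97M-V/def2-TZVP gives 32.5 kcal/mol for the difluoromethyl member and 30.7 kcal/mol for the acetoxymethyl member.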